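The question: what does the step `COC(=O)C[C:2]#[N+:4][S-:8].C1C[C:3](=[O:6])CCO1>>COC(=O)C[C:2]1=[N:4][S:8][O:6][C:3]12CCOCC2` do to its bonds, and where does its barrier stand in its class?

The bonds to be made are C2-C3 and S8-O6, and no bond of either reactant has to break outright.

As drawn, from left to right, this step is a 1,3-dipolar cycloaddition of a nitrile sulfide to a carbonyl group. This way round is one of two ways in which these two partners could add; calculation alone does not settle which way such partners take in an experiment.

The nitrile sulfide `COC(=O)C[C:2]#[N+:4][S-:8]` is a chain: a methyl ester group, a methylene carbon, then C2, which is triply bonded to N4, with S8 on N4. N4 carries the formal positive charge and S8 the formal negative charge. C2 has two neighbours, the methylene carbon and N4, and bears no hydrogen. The partner `[O:6]=[C:3]1CCOCC1` is a six-membered ring of five carbons and one oxygen. Its carbonyl carbon C3 is doubly bonded to O6, and each of the two paths from C3 to the ring oxygen runs through two methylene carbons. In the product `COC(=O)C[C:2]1=[N:4][S:8][O:6][C:3]12CCOCC2`, C3-O6 drops to a single bond. C2-N4, triple as drawn in the reactant, is double as drawn in the product. The formal charges on N4 and S8 are gone in that drawing. The new five-membered ring runs through C2, N4, S8, O6 and C3. C3 now carries C2, O6 and two methylene carbons, and it is the one atom shared by the new ring and the six-membered ring.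

A solvent model enters by single points alone, on the geometries optimised in the gas phase; barriers are told in electronic energy, at B3LYP-D3(BJ)/def2-SVP; each barrier stands above the separated molecules. The barrier of this step is 15.3 kcal/mol in the gas phase, 17.8 kcal/mol in a conductor-like polarizable continuum model of toluene, and the shift is +2.5 kcal/mol. In the class as counted, 52 steps, the median shift of the barrier is +1.9 kcal/mol; eight of ten lie between +1.2 kcal/mol and +2.7 kcal/mol; this step is not one of the counted; it lies within that span. With a further step of the class in view, the barrier in the gas phase plus 1.9 kcal/mol serves as the estimate of the one in the conductor-like model of toluene; the margin that goes with the estimate is 0.8 kcal/mol (so far does the span reach from its median); the margin speaks of the shift alone and leaves open whether the continuum model is right. This step's barrier by the rule is 15.3 kcal/mol plus 1.9 kcal/mol, which is 17.2 kcal/mol, beside 17.8 kcal/mol computed in the conductor-like model of toluene, and that leaves 0.6 kcal/mol, inside the margin; the barrier in the gas phase, left as it is, lies 2.5 kcal/mol from the value computed in the conductor-like model of toluene.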